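Let's start with what is drawn on the board: `O=[CH:4][NH:8]/[N:5]=[CH:6]/O>>[H]/[N:8]=[N:5]\[CH:6](O)[CH:4]=O`. On the left, C4 carries a doubly bonded oxygen and a hydrogen, which makes it a formyl group, and that group stands on N8. N8 also holds a hydrogen and is joined to N5. N5 is joined by a double bond to C6, and C6 carries a hydroxyl group and a hydrogen. On the right, the formyl group stands on C6, right beside the hydroxyl group, and N8 has kept its hydrogen.

So we can read the changes straight off the drawing. C6-C4 forms and N8-C4 breaks. N8-N5 rises to a double bond, and C6-N5 drops to a single bond. At the saddle point, the reacting atoms form a ring of four atoms: C4, N8, N5 and C6. That saddle point and the minima on both sides were optimised at B3LYP-D3(BJ)/def2-SVP, and every other level on our board is a single point on those geometries.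

What is open? How high is the barrier to this shift of the formyl group? How far does that number differ from level to level? And how far does the energy between the two ends of the path differ?

Before we write down any energy, we fix the convention: what follows is electronic energy at B3LYP-D3(BJ)/def2-SVP in the gas phase wherever nothing else is named, with each barrier counted from the minimum at the reactant end of the path. We take the shifts ahead of the barriers themselves, one level at a time. Set against B3LYP-D3(BJ)/def2-SVP, M06-2X/def2-TZVP//B3LYP-D3(BJ)/def2-SVP moves the barrier, counted from the minimum at the reactant end of the path, by 0.4 kcal/mol, which counts as about the same, both in electronic energy in the gas phase. Then the next level along. Set against B3LYP-D3(BJ)/def2-SVP, ωB97M-V/def2-TZVP//B3LYP-D3(BJ)/def2-SVP moves the barrier, counted from the minimum at the reactant end of the path, by 0.9 kcal/mol, which counts as about the same, both in electronic energy in the gas phase.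

Now for the barriers, each written beside its level. For the level of the geometries, our board carries a barrier of 92.2 kcal/mol in electronic energy above the minimum at the reactant end of the path at B3LYP-D3(BJ)/def2-SVP in the gas phase. The second entry is a barrier of 91.9 kcal/mol in electronic energy above the minimum at the reactant end of the path at M06-2X/def2-TZVP//B3LYP-D3(BJ)/def2-SVP in the gas phase. The third entry is a barrier of 91.3 kcal/mol in electronic energy above the minimum at the reactant end of the path at ωB97M-V/def2-TZVP//B3LYP-D3(BJ)/def2-SVP in the gas phase. The fourth entry is a barrier of 93.3 kcal/mol in electronic energy above the minimum at the reactant end of the path at B3LYP/def2-SVP//B3LYP-D3(BJ)/def2-SVP in the gas phase.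

What about the far end of the path, where the formyl group has arrived on C6? The calculation puts the step at a 33.2 kcal/mol reaction energy in electronic energy between the minima at the two ends of the path at B3LYP-D3(BJ)/def2-SVP in the gas phase. In the next column we write a 30.2 kcal/mol reaction energy in electronic energy between the minima at the two ends of the path at M06-2X/def2-TZVP//B3LYP-D3(BJ)/def2-SVP in the gas phase. Beside that stands a 28.8 kcal/mol reaction energy in electronic energy between the minima at the two ends of the path at ωB97M-V/def2-TZVP//B3LYP-D3(BJ)/def2-SVP in the gas phase. The column closes with a 33.9 kcal/mol reaction energy in electronic energy between the minima at the two ends of the path at B3LYP/def2-SVP//B3LYP-D3(BJ)/def2-SVP in the gas phase.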